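In `O=[C:9]1[CH2:6][C:3](C2CC2)(C2CC2)[CH2:1]1>>O=[C:9]=[CH2:6].C1CC1[C:3](C1CC1)=[CH2:1]`, two cyclopropyl groups sit on C3, a ring carbon that carries no hydrogen. Its two ring neighbours, C6 and C1, are methylene carbons, and each of them is also bonded to the carbonyl carbon C9, which stands across the ring from C3. The reactant `O=[C:9]1[CH2:6][C:3](C2CC2)(C2CC2)[CH2:1]1` is a four-membered ring of these four carbons, with the ketone oxygen on C9 as its only heteroatom. As drawn, from left to right, this step is a [2+2] cycloreversion of a cyclobutanone to a ketene and an alkene. Two ring bonds are lost, on opposite sides of the ring: C6-C3 breaks and C1-C9 breaks. C6-C9 rises to a double bond in the ketene `[CH2:6]=[C:9]=O`, where C9 now bears double bonds to both the oxygen and C6, and C6 is a terminal methylene carbon. C3-C1 rises to a double bond in the alkene `[CH2:1]=[C:3](C1CC1)C1CC1`, where C3 bears both cyclopropyl groups and C1 is a terminal methylene carbon. Electronic energies in the gas phase, barriers from the reactant at its lowest located minimum; both levels on geometries from B3LYP-D3(BJ)/def2-SVP. +7.2 kcal/mol: by so much this step's barrier moves from B3LYP-D3(BJ)/def2-SVP, 40.2 kcal/mol, to ωB97M-V/def2-TZVP, 47.4 kcal/mol. That move has a median of +6.2 kcal/mol in its class (53 steps computed alike) and runs from +4.2 kcal/mol to +8.8 kcal/mol in eight of ten: this step lies inside that span. For a next step computed alike expect the barrier at ωB97M-V/def2-TZVP within 2.6 kcal/mol of its barrier at B3LYP-D3(BJ)/def2-SVP plus the class's median: the sum lay that near in eight of ten or more of the steps counted. With no median added, this step's two barriers, 40.2 kcal/mol and 47.4 kcal/mol, are 7.2 kcal/mol apart; after the median is added the sum, 46.4 kcal/mol, stands 1.0 kcal/mol away, within the allowance. The 53 steps counted include this step.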